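Problem. Consider the fragmentation `C[N:4](C)[C@@H:3](C)[NH:5][C:6]#N>>[H]/[N:5]=[CH:3]/C.C[N:4](C)[C:6]#N`, in which one molecule gives two. How high is the barrier above the reactant, and what are the lengths of N4-C6, N5-C6 and C3-N4 at the transition state? The convention for the answer is the following.

Bond orders (Wiberg, IAO basis) and IAO charges are ours, at B3LYP-D3(BJ)/def2-SVP on the geometries of the RGD1 data set. The saddle point and the energies are that set's own: electronic energies at B3LYP-D3/TZVP in the gas phase, each side as the set optimised it, each molecule on its own. The set assigned the saddle point to this reaction with a trained classifier, and it reports no path followed from it at a DFT level.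

Which bonds change? In the reactant `C[N:4](C)[C@@H:3](C)[NH:5][C:6]#N`, C3 carries both the dimethylamino nitrogen N4 and the nitrogen N5, and N5 carries the cyano carbon C6. In the products `[H]/[N:5]=[CH:3]/C` and `C[N:4](C)[C:6]#N`, C6 sits on N4. The N4-C6 bond forms, the N5-C6 bond breaks, the C3-N4 bond breaks, and C3-N5 rises to a double bond.

What kind of transition state is this? The reacting atoms C3, N4, C6 and N5 form a ring of four atoms.

How high should the barrier be? The forecaster reasoned that overlap around so small a ring would be poor. It expected some relief from the N4 lone pair attacking C6 and from the N5 lone pair assisting at C3. It also thought that the conjugation of N5 with the cyano group would be lost.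

How stretched should the breaking bonds be? The forecaster judged that C3-N4 would have to stretch a great deal so that N4 could reach C6. It expected N5-C6 to be stretched only slightly, because it assumed a partly double bond in the reactant.

The climb comes out as a 61.8 kcal/mol barrier above the reactant. The blind forecast of 60.0 kcal/mol for the barrier came out 1.8 kcal/mol too low, which counts as a hit. The two sides differ by a 14.0 kcal/mol reaction energy. For the way back there is a 47.8 kcal/mol reverse barrier above the separate products.

How long are the three bonds of the ring? The optimised saddle point has N4-C6 at 1.50 Å and N5-C6 at 1.75 Å and C3-N4 at 1.94 Å at the transition state. On the bond to the cyano carbon: the forecast of 1.50 Å for N5-C6 came out 0.25 Å too short. For the bond between C3 and the dimethylamino nitrogen, the forecast of 2.35 Å for C3-N4 came out 0.41 Å too long.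

How far has each bond changed there? In bond order, N4-C6 stands at 71% of its change in bond order, N5-C6 stands at 55% of its change in bond order, and C3-N4 stands at 54% of its change in bond order.

The answer: a barrier of 61.8 kcal/mol above the reactant at B3LYP-D3/TZVP; N4-C6 at 1.50 Å and N5-C6 at 1.75 Å and C3-N4 at 1.94 Å at the transition state.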